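Bonds to make and break, read off `[OH:6][CH3:5].C=C(C)[C:3](O)=[O:1]>>[O:6]=[CH2:5].C=C(C)[CH:3](O)[OH:1]`: H5-C3 and H6-O1 form, C5-H5 and O6-H6 break. This step is classed by the bonds that change in it: a carbon-hydrogen bond forms, a hydrogen-oxygen bond forms, a carbon-hydrogen bond breaks, a hydrogen-oxygen bond breaks, a carbon-oxygen single bond becomes a double bond and a carbon-oxygen double bond becomes a single bond; the other members are steps that start from two molecules, taken from a public data set and computed anew, that share this pattern. For the class it counts which bonds change and which of them share an atom, nothing else in the molecules; no member has more than 9 non-hydrogen atoms.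

Who is who, for later me. One partner is methanol: C5 is its carbon, carrying H5 and two more hydrogens, and O6 is its hydroxyl oxygen, carrying H6. The other is methacrylic acid. Its carboxyl carbon C3 has a double bond to O1 and a single bond to an unlabelled hydroxyl oxygen, and it is joined to an alkene carbon that carries a methyl group and a terminal methylene. Neither C3 nor O1 bears a hydrogen as drawn.

H5 goes from carbon C5 to carbon C3, and H6 goes from oxygen O6 to oxygen O1. C5-O6 rises to a double bond and C3-O1 drops to a single bond. At the saddle point the reacting atoms form a ring of six atoms: C5, H5, C3, O1, H6 and O6.

Methanol ends up as formaldehyde, with C5 now bearing two hydrogens. The acid ends up as a geminal diol: C3 now bears the former H5, and O1 is a new hydroxyl oxygen bearing the former H6.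

On geometries from B3LYP-D3(BJ)/def2-SVP throughout: electronic energies in the gas phase, with barriers from the separated molecules. This step's barrier is 35.3 kcal/mol at B3LYP-D3(BJ)/def2-SVP and 43.4 kcal/mol at ωB97M-V/def2-TZVP: it moves by +8.1 kcal/mol. The 30 steps of its class computed alike show +9.1 kcal/mol in the median for that change, eight of ten between +8.1 kcal/mol and +10.1 kcal/mol: this step lies at the lower edge of that span. Take the barrier at B3LYP-D3(BJ)/def2-SVP of a next step computed alike and add the median of its class; the barrier at ωB97M-V/def2-TZVP should lie within 1.0 kcal/mol of that: it held in eight of ten or more of these steps. Taken as it is, this step's barrier at B3LYP-D3(BJ)/def2-SVP misses the one at ωB97M-V/def2-TZVP by 8.1 kcal/mol; with the median added it reads 44.4 kcal/mol and misses by 1.0 kcal/mol: within the allowance. This step is itself among the 30 steps counted.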